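I start with the ring of atoms in which the bonds change, and I need the drawing to find it: `C[C:6]1=[CH:8][CH:5]=[CH:2]C1.CC(=O)OC[CH:1]=[O:7]>>CC(=O)OC[C@@H:1]1[C@@H:2]2C[C@@:6](C)([CH:8]=[CH:5]2)[O:7]1`. At the transition state the reacting atoms form a ring of six atoms: C1, C2, C5, C8, C6 and O7. The step drawn here, read from left to right, is a hetero-Diels-Alder reaction of a diene with a heterodienophile.

I read the left side now. The five-membered ring holds two double bonds, C6-C8 and C2-C5. Its methylene carbon joins C2 to C6. C6 carries the methyl group. The partner has one reacting carbon-oxygen double bond, C1-O7, and C1 carries the acetoxymethyl group.

Now the changes. Two bonds form: C2-C1 and C6-O7. C1-O7 drops to a single bond. C2-C5 drops to a single bond, and so does C8-C6. C5-C8 rises to a double bond. On the right side the methylene carbon still bridges C2 and C6, and C6 still carries its methyl group. The transition state is exo, with acetoxymethyl as the reference group.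

That settles the bonds. The energies stay open. How high is the saddle point? How much energy does the reaction release? How far does each number differ from level to level?

The saddle point and the minima on both sides were optimised at B3LYP-D3(BJ)/def2-SVP in gas phase. Every other level here is a single point on those structures. Unless the sentence names something else, read every energy as electronic energy at B3LYP-D3(BJ)/def2-SVP in the gas phase and every barrier as measured from the separated molecules.

I begin at the level of the structures. The calculation gives a barrier of 12.8 kcal/mol in electronic energy above the separated molecules at B3LYP-D3(BJ)/def2-SVP in the gas phase. For the two sides I have a reaction energy that comes to -13.3 kcal/mol in electronic energy between the separate, relaxed molecules of the two sides at B3LYP-D3(BJ)/def2-SVP in the gas phase.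

I commit to those as my reference and take the other levels one basis set after the other. Next is M06-2X/6-311+G(d,p). The saddle point now carries a barrier of 16.2 kcal/mol in electronic energy above the separated molecules at M06-2X/6-311+G(d,p)//B3LYP-D3(BJ)/def2-SVP in the gas phase. The two sides stand at a reaction energy that comes to -15.4 kcal/mol in electronic energy between the separate, relaxed molecules of the two sides at M06-2X/6-311+G(d,p)//B3LYP-D3(BJ)/def2-SVP in the gas phase. What is the shift against my reference? Going from B3LYP-D3(BJ)/def2-SVP to M06-2X/6-311+G(d,p)//B3LYP-D3(BJ)/def2-SVP, in electronic energy in the gas phase, raises the barrier, counted from the separated molecules, by 3.4 kcal/mol.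

One level remains: M06-2X/def2-TZVP. Here the saddle point has a barrier of 17.7 kcal/mol in electronic energy above the separated molecules at M06-2X/def2-TZVP//B3LYP-D3(BJ)/def2-SVP in the gas phase. The two sides come out with a reaction energy that comes to -13.8 kcal/mol in electronic energy between the separate, relaxed molecules of the two sides at M06-2X/def2-TZVP//B3LYP-D3(BJ)/def2-SVP in the gas phase. And the shift at this last step of my list? Going from B3LYP-D3(BJ)/def2-SVP to M06-2X/def2-TZVP//B3LYP-D3(BJ)/def2-SVP, in electronic energy in the gas phase, raises the barrier, counted from the separated molecules, by 4.9 kcal/mol.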